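Three groups sit at the reacting atoms of `C/[N:5]=[C:9](\c1ccc(Cl)cc1)[O:7][c:1]1ccccc1>>C[N:5]([C:9](c1ccc(Cl)cc1)=[O:7])[c:1]1ccccc1`: a methyl group on N5, a para-chlorophenyl ring on C9, and a phenyl ring joined through its carbon C1 to O7.

The step drawn here, read from left to right, is a Chapman rearrangement.

The reactant is an aryl imidate. Its central carbon, C9, has a double bond to N5, a single bond to O7 and a single bond to the para-chlorophenyl ring. N5 is bonded to C9 and to the methyl group, and it carries no hydrogen. O7 bridges two carbons, C9 and C1. C1 is one of the six carbons of the phenyl ring, and the two ring carbons next to it each carry a hydrogen. The chlorine stands on the other ring, para to the carbon attached to C9, and it is remote from the four reacting atoms. Neither side of the step carries a formal charge, and the product is an isomer of the reactant: no atom enters or leaves.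

Four bonds change, all among C1, O7, C9 and N5. C1-N5 forms and C1-O7 breaks, so the phenyl ring passes from oxygen to nitrogen. O7-C9 rises to a double bond, and C9-N5 drops to a single bond. The product is a tertiary amide, in which N5 now bears the methyl group, the phenyl ring and C9, and O7 is the carbonyl oxygen on C9.

The geometries come from B3LYP-D3(BJ)/def2-SVP; the barriers, electronic energies in the gas phase, count from the reactant at its lowest located minimum. From B3LYP-D3(BJ)/def2-SVP to ωB97M-V/def2-TZVP this step's barrier goes from 39.6 kcal/mol to 40.6 kcal/mol: by +1.0 kcal/mol. That move has a median of +0.3 kcal/mol in its class (102 steps computed alike) and runs from -0.8 kcal/mol to +1.2 kcal/mol in eight of ten: this step lies inside that span. The class's median move, +0.3 kcal/mol, is small: what counts on a next step of this class computed alike is the allowance: the barrier at B3LYP-D3(BJ)/def2-SVP with the median added came within 1.1 kcal/mol of the barrier at ωB97M-V/def2-TZVP in eight of ten or more of these steps. For this step too the sum came within the allowance: 39.9 kcal/mol, 0.7 kcal/mol from its barrier at ωB97M-V/def2-TZVP.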